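`CC(=O)c1cccc(-[c:5]2[n:2][s:4][c:9](=O)[o:6]2)c1>>CC(=O)c1cccc([C:5]#[N+:2][S-:4])c1.O=[C:9]=[O:6]`

`O=[c:9]1[o:6][c:5](-c2cccc(Cc3ccccc3)c2)[n:2][s:4]1>>O=[C:9]=[O:6].c1ccc(Cc2cccc([C:5]#[N+:2][S-:4])c2)cc1`

Read from left to right, both reactions drawn here are of one class: each is a loss of carbon dioxide from a 1,3,4-oxathiazol-2-one to a nitrile sulfide.

Same in both reactions: the reacting core, a five-membered heterocycle with one sulfur, one nitrogen, one ring oxygen and two carbons, attached to a benzene ring. The labels mean the same atoms in both drawings. C5 carries the benzene ring and is bonded to N2 and O6. N2 is bonded to S4, S4 to C9, and C9 closes the ring to O6 and carries the carbonyl oxygen outside the ring. Two bonds break, C5-O6 and S4-C9, and no new bond forms between atoms that started apart. C9-O6 gains double-bond character, and C5-N2 ends up as the triple bond of the product. C9, O6 and the carbonyl oxygen leave as carbon dioxide. C5, N2 and S4 stay on the benzene ring as a nitrile sulfide, with a formal plus on N2 and a formal minus on S4.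

The one change: the acetyl member has an acetyl group on the benzene ring, a carbonyl carbon bonded to a methyl, and the benzyl member has a benzyl group there, a methylene carrying a second phenyl ring. In each member that group stands meta to the ring carbon bonded to C5. So it sits on no atom that gains or loses a bond, and on no atom next to one. It passes unchanged into the nitrile sulfide.

A gap is called only where it is larger than 1.0 kcal/mol; the zero of both barriers is the reactant at its lowest located minimum; both kinds of energy rest on the geometries computed at B3LYP-D3(BJ)/def2-SVP, and the harmonic frequencies are computed there too; all barriers here come from one level, B3LYP-D3(BJ)/def2-SVP, in the gas phase; to get the zero-point-corrected energy, the harmonic vibrations' zero-point energy is added to the electronic energy.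

In electronic energy one finds a barrier of 34.7 kcal/mol for the acetyl member and of 33.5 kcal/mol for the benzyl member, a gap of 1.2 kcal/mol with the benzyl member as the lower.

The acetyl member's barrier stands at 32.6 kcal/mol and the benzyl member's at 31.4 kcal/mol in the zero-point-corrected energy, a gap of 1.2 kcal/mol with the benzyl member as the lower.

The acetyl member's barrier moves by -2.1 kcal/mol from electronic energy to the zero-point-corrected energy, the benzyl member's by -2.1 kcal/mol: taken as the benzyl member's barrier less the acetyl member's, the gap is -1.2 kcal/mol before the change and after, the same to the tenth.

Among 189 counted pairs that 157 reactions of the class form, by size, the median move is 2.1 kcal/mol for a barrier and 0.1 kcal/mol for a gap, and eight gaps of ten move by 0.1 kcal/mol or less; 73 of the pairs have a gap that is called in electronic energy: in the zero-point-corrected energy the order is kept in 69 of these, turned round in none and too close to call in 4; the count takes in this pair too.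

For a further pair of this class, take the gap in electronic energy as the estimate of the gap in the zero-point-corrected energy, usually to within 0.1 kcal/mol; a barrier by itself moves by 2.1 kcal/mol in the median, at least twice as far as a gap (0.1 kcal/mol); these numbers leave aside how near the harmonic treatment comes to the truth.

This pair's gap moves by 0.0 kcal/mol, within the allowance of 0.1 kcal/mol; the order of the two holds, with the benzyl member the lower in electronic energy as in the zero-point-corrected energy.

How often such an estimate holds was counted on some computed cases of the class; for further cases it may hold less often.

Outside that comparison, on the same geometries, the more reliable ωB97M-V/def2-TZVP gives electronic barriers of 42.3 kcal/mol for the acetyl member and 41.0 kcal/mol for the benzyl member.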